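I start with the step as drawn: `C[C:4]1(C)[C:5]([N+](=O)[O-])=[CH:9][CH2:3][S:1]1(=O)=O>>C[C:4](C)=[C:5]([N+](=O)[O-])[CH:9]=[CH2:3].O=[S:1]=O`. The ring has five atoms. S1 carries two oxygens as a sulfonyl group and has a carbon on each side. C4 carries two methyl groups. C5, its neighbour, carries the nitro group and is double-bonded to C9. C3 is a methylene, bonded to C9 and S1. So the two carbons on S1 differ: C4 has no hydrogen, C3 has two.

Now the changes. Two bonds break, C4-S1 and C3-S1. C4-C5 rises to a double bond. C9-C3 rises to a double bond. C5-C9 drops to a single bond. The step drawn here, read from left to right, is a cheletropic loss of sulfur dioxide from a 3-sulfolene to a diene.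

With two such different carbons on S1, which bond has come further at the transition state? Or do they keep pace? And where between reactant and product does that point lie? I need a yardstick. By bond order is meant the Wiberg bond order in the IAO basis, by charge the IAO charge, at B3LYP-D3(BJ)/def2-SVP.

I take the reactant as my reference: its ring holds C4-S1 at 1.90 Å at the reactant end of the path and C3-S1 at 1.84 Å. Now the saddle point: C4-S1 at the transition state, 2.37 Å, and C3-S1, 2.35 Å, are about the same. I check this against bonding: the bond order of C4-S1 at the transition state, 0.30, and that of C3-S1, 0.31, are about the same. The two breaking bonds have made 58% of their change in bond order on average at the transition state. I note a synchronicity of 1.00 at the transition state.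

What about the carbon frame there? I read a bond order of 1.28 for C4-C5 at the transition state, a bond order of 1.41 for C9-C3 and a bond order of 1.44 for C5-C9. Next, the position: the transition state is central, and the path runs in one stage.

Which way does charge move on sulfur? I set a charge of 1.88 e on S1 at the reactant end of the path beside a charge of 1.49 e on S1 at the transition state.

That settles the geometry, so I turn to energy. What follows is enthalpy at M06-2X/def2-TZVP on geometries from B3LYP-D3(BJ)/def2-SVP in the gas phase, with each barrier counted from the minimum at the reactant end of the path, wherever nothing else is named. How high is the climb? The calculation gives a 32.4 kcal/mol barrier at M06-2X/def2-TZVP//B3LYP-D3(BJ)/def2-SVP in the gas phase, in enthalpy, above the minimum at the reactant end of the path. Where does the step end? It ends at a reaction energy of 9.4 kcal/mol at M06-2X/def2-TZVP//B3LYP-D3(BJ)/def2-SVP in the gas phase, in enthalpy, between the minima at the two ends of the path.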